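The forecaster saw the drawn structures, the bonds that change, the level and the medium, and it saw no number of the calculation. The step as drawn is `CC(=O)N1[CH2:7][CH:5]=[C:1](C(C)C)[CH2:8]1>>CC(=O)n1[cH:7][cH:5][c:1](C(C)C)[cH:8]1.[H][H]`. As drawn, from left to right, this step is a loss of dihydrogen from a five-membered ring (a 1,4-elimination across the ring). Reading the drawing the way one reads any substrate, C7 and C8 both flank the ring nitrogen, and that nitrogen carries an acetyl group. H7 sits on C7 and H8 sits on C8. C5 and C1 share the ring double bond, and C1 carries the isopropyl group. The drawing asks for H7-H8 to form while H7-C7 and C8-H8 break. The ring of the main product is a pyrrole, and the other product is dihydrogen.

The forecaster reasoned that the two hydrogens would leave in one concerted motion across the double bond. The forecaster mistakenly judged this a thermally forbidden transfer from one face of the ring, when it is in fact thermally allowed. From that mistaken premise, it argued that a forbidden elimination would stay hard even with a strongly stabilized product. It expected that gain to come late and to soften the barrier only modestly. The forecaster thought the acetyl group would raise the barrier a little. The forecaster thought the isopropyl group would do next to nothing for the reacting hydrogens. It reasoned that the two carbon-hydrogen bonds would be of similar strength because both carbons stand next to nitrogen. The forecaster pictured both of these bonds stretched well beyond their resting length at the transition state. It pictured the new bond between the hydrogens as substantially formed yet still longer than in free dihydrogen. The forecaster concluded that this balance would make the transition state central.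

Now for the calculation. In what follows, unless something else is named, an energy here is an electronic energy at PBE0-D3(BJ)/def2-TZVP on geometries from B3LYP-D3(BJ)/def2-SVP in the gas phase and a barrier is counted from the reactant at its lowest located minimum. One convention also applies to the bonds and atoms further on: by bond order is meant the Wiberg bond order in the IAO basis, by charge the IAO charge, at B3LYP-D3(BJ)/def2-SVP.

Start with the two ends of the step. Between them the calculation sets a 19.1 kcal/mol reaction energy at PBE0-D3(BJ)/def2-TZVP//B3LYP-D3(BJ)/def2-SVP in the gas phase, in electronic energy, between the separate, relaxed molecules of the two sides. The climb itself comes out as a barrier of 58.3 kcal/mol at PBE0-D3(BJ)/def2-TZVP//B3LYP-D3(BJ)/def2-SVP in the gas phase, in electronic energy, above the reactant at its lowest located minimum. The blind forecast of 44.0 kcal/mol for the barrier in electronic energy above the reactant at its lowest located minimum at PBE0-D3(BJ)/def2-TZVP//B3LYP-D3(BJ)/def2-SVP in the gas phase was 14.3 kcal/mol too low.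

Next, the geometry. The optimised reactant has C8-H8 measuring 1.11 Å at the reactant end of the path and H7-C7 measuring 1.11 Å. The saddle point has C8-H8 measuring 1.52 Å at the transition state. The forecast of 1.50 Å for C8-H8 was 0.02 Å too short, which counts as a hit. On the other side of the ring stands H7-C7 measuring 1.51 Å. The new bond between the two hydrogens shows H7-H8 measuring 1.09 Å. The forecast of 1.05 Å for H7-H8 was 0.04 Å too short, which counts as a hit. The dihydrogen that leaves ends up with H7-H8 measuring 0.76 Å at the product end of the path.

What motion carries the hydrogens across? The saddle point has a single imaginary frequency of 1678i cm-1. In that mode, H7-H8 makes up 56% of the stretching of the three forming and breaking bonds in the imaginary mode. The path has a single stage, and along the path C8-H8 and H7-C7 change together.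

A look at the two hydrogens themselves helps here. The reactant has H7 with a charge of 0.14 e at the reactant end of the path and H8 with a charge of 0.12 e. The saddle point has H7 with a charge of -0.01 e at the transition state and H8 with a charge of -0.01 e.

The ring carbons tell their part through the bond orders, where the saddle point has C5-C1 with a bond order of 1.60, C7-C5 with a bond order of 1.24 and C1-C8 with a bond order of 1.21.

How far have the reacting bonds come at that point? H7-C7 has covered 49% of the way to its product bond order, and C8-H8 has covered 49% of the way to its product bond order. H7-H8 has covered 41% of the way to its product bond order. The three forming and breaking bonds have made 46% of their change in bond order on average. The blind forecast that the transition state would be central holds: this is a central transition state.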